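What barrier and reaction energy does each of three levels of theory give for this cycloaddition step, and how far do the barriers differ?

In `CC(=O)/[CH:8]=[N+:2](/C)[O-:4]`, C8 carries a hydrogen and a carbonyl group that ends in a methyl group; N2 carries a methyl group and the formal positive charge, and O4 carries the formal negative charge. In `CS[C:1]#[CH:6]`, C1 carries a sulfur atom with a methyl group on it, and C6 carries a hydrogen. The step as drawn is `CC(=O)/[CH:8]=[N+:2](/C)[O-:4].CS[C:1]#[CH:6]>>CS[C:1]1=[CH:6][O:4][N:2](C)[C@@H:8]1C(C)=O`. As drawn, from left to right, this step is a 1,3-dipolar cycloaddition of a nitrone to an alkyne.

C8-C1 and O4-C6 form, and the product holds a five-membered ring of C1, C6, O4, N2 and C8. C8-N2 drops to a single bond, and the triple bond C1-C6 is drawn as a double bond in the product. The saddle point and the minima on both sides were optimised at B3LYP-D3(BJ)/def2-SVP, and every other level here is a single point on those structures. At the saddle point the reacting atoms form a ring of five atoms, and the carbonyl group on C8 is s-trans: its oxygen lies on the side of its bond to C8 away from the double bond C8-N2.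

How high is the barrier on these structures, and what reaction energy belongs to it? What do the two other levels give?

For the energies, unless something else is named, an energy here is an electronic energy at B3LYP-D3(BJ)/def2-SVP in the gas phase and a barrier is counted from the separated molecules. The calculation starts from a 6.9 kcal/mol barrier in electronic energy above the separated molecules at B3LYP-D3(BJ)/def2-SVP in the gas phase. The two sides of the step are separated by a reaction energy of -48.3 kcal/mol in electronic energy between the separate, relaxed molecules of the two sides at B3LYP-D3(BJ)/def2-SVP in the gas phase.

The first single point yields a 9.3 kcal/mol barrier in electronic energy above the separated molecules at PBE0-D3(BJ)/def2-TZVP//B3LYP-D3(BJ)/def2-SVP in the gas phase. For the two sides it has a reaction energy of -49.2 kcal/mol in electronic energy between the separate, relaxed molecules of the two sides at PBE0-D3(BJ)/def2-TZVP//B3LYP-D3(BJ)/def2-SVP in the gas phase. In electronic energy in the gas phase, the change from B3LYP-D3(BJ)/def2-SVP to PBE0-D3(BJ)/def2-TZVP//B3LYP-D3(BJ)/def2-SVP raises the barrier, counted from the separated molecules, by 2.4 kcal/mol.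

The second single point yields a 14.2 kcal/mol barrier in electronic energy above the separated molecules at ωB97X-D/def2-TZVP//B3LYP-D3(BJ)/def2-SVP in the gas phase. For the two sides it has a reaction energy of -46.4 kcal/mol in electronic energy between the separate, relaxed molecules of the two sides at ωB97X-D/def2-TZVP//B3LYP-D3(BJ)/def2-SVP in the gas phase. In electronic energy in the gas phase, the change from B3LYP-D3(BJ)/def2-SVP to ωB97X-D/def2-TZVP//B3LYP-D3(BJ)/def2-SVP raises the barrier, counted from the separated molecules, by 7.3 kcal/mol.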